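The forecaster's first look goes to the six-membered lactone ring on the left of this reaction: `N#Cc1ccc([C:2]2=[C:8](C(F)(F)F)[CH2:6][O:9][C:1](=O)[CH2:4]2)cc1>>N#Cc1ccc([C:2]([C:8](C(F)(F)F)=[CH2:6])=[CH2:4])cc1.O=[C:1]=[O:9]`. The step drawn here, read from left to right, is a retro-hetero-Diels-Alder loss of carbon dioxide from a 3,6-dihydro-2-pyranone to a diene.

Which bonds have to change? The ring runs from C2 through C8, C6, O9, C1 and C4 and back to C2. C2 bears the aryl ring with its cyano group, C8 bears the trifluoromethyl group, and a ring double bond joins the two. C4 and C6 are the two methylene groups of the ring, and they become the ends of the diene. C4-C1 and C6-O9 break, and C1 leaves with O9 and its carbonyl oxygen as carbon dioxide. O9-C1, C4-C2 and C8-C6 each rise to a double bond, and C2-C8 drops to a single bond.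

How would the two breaking bonds share the work? The forecaster pictured both breaking in one transition state, but it expected them to be out of step. Breaking C6-O9 should put negative charge on O9, which the forming carbon dioxide should accept well. Positive character at C6 would spread toward C8 and C2, where the aryl group should help and the trifluoromethyl group should hinder. Breaking C4-C1 would instead leave acyl character on C1 and anionic character on C4, and the forecaster mistakenly took that charge to be conjugated toward the aryl ring with its cyano group, though that ring sits on the middle carbon of the allyl unit and the charge would spread to C8. The forecaster concluded that the substituents would push in opposite directions, and it expected a moderate mismatch with the carbon-oxygen bond running ahead. It guessed that C6-O9 would be longer than C4-C1 at the transition state.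

What would the step cost? The forecaster reasoned from the strong heating that such extrusions need, and it argued that nothing around the molecule would help the slight charge separation. It guessed a figure for the barrier, and it guessed one for each breaking bond.

Where on the path would the transition state stand? The forecaster reasoned that the entropy gained by releasing a small molecule would temper the overall free energy change against the bond breaking. It concluded that the transition state should be central.

How high is the climb? Here the calculation takes over. Energies are given in free energy (low modes after Grimme, 1 atm) at ωB97M-V/def2-TZVP//B3LYP-D3(BJ)/def2-SVP in the gas phase, unless something else is named, and a barrier is counted from the reactant at its lowest located minimum. For the whole step it gives a -14.5 kcal/mol reaction energy in free energy (low modes after Grimme, 1 atm) between the separate, relaxed molecules of the two sides at ωB97M-V/def2-TZVP//B3LYP-D3(BJ)/def2-SVP in the gas phase. The climb to the saddle point comes out as a barrier of 42.0 kcal/mol in free energy (low modes after Grimme, 1 atm) above the reactant at its lowest located minimum at ωB97M-V/def2-TZVP//B3LYP-D3(BJ)/def2-SVP in the gas phase. The blind forecast of 38.0 kcal/mol for the barrier in free energy (low modes after Grimme, 1 atm) above the reactant at its lowest located minimum at ωB97M-V/def2-TZVP//B3LYP-D3(BJ)/def2-SVP in the gas phase was 4.0 kcal/mol too low.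

How far apart do the breaking atoms get? The optimised structure carries a single imaginary frequency of 515i cm-1. Of the stretching of the two breaking bonds in the imaginary mode, C4-C1 makes up 61%. The path runs from a C4-C1 distance of 1.52 Å at the reactant end of the path to a C4-C1 distance of 1.77 Å at the transition state. The forecast of 2.05 Å for C4-C1 was 0.28 Å too long. The other breaking bond runs from a C6-O9 distance of 1.43 Å at the reactant end of the path to a C6-O9 distance of 2.18 Å at the transition state. The forecast of 2.25 Å for C6-O9 was 0.07 Å too long, which counts as a hit.

How much of each bond remains at that point? Charges are IAO charges and bond orders are Wiberg bond orders in the IAO basis, at B3LYP-D3(BJ)/def2-SVP. The bond order of C4-C1 at the transition state, 0.61, is larger than that of C6-O9, 0.27. The diene side has a C4-C2 bond order of 1.28 at the transition state and a C8-C6 bond order of 1.51, beside a C2-C8 bond order of 1.30. Carbon dioxide takes shape with an O9-C1 bond order of 1.52. C4-C1 has made 37% of its change in bond order, and C6-O9 has made 71% of its change in bond order. On average the two breaking bonds stand at 54% of their change in bond order. The blind forecast that the transition state would be central holds: the transition state is central.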